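In `C[C:3]([O:5][C@@H:6](C1CCC1)[CH:8]=[CH2:4])=[CH2:7]`, O5 links two unsaturated arms. On one side stands C3, which bears a methyl group and a double bond to the methylene end C7. On the other side stands C6, which carries a cyclobutyl ring and the vinyl group made of C8 and C4.

What must change to reach `C[C:3](=[O:5])[CH2:7][CH2:4]/[CH:8]=[CH:6]\C1CCC1`? C7-C4 forms and O5-C6 breaks. C3-O5 rises to a double bond and C6-C8 rises to a double bond, while C7-C3 drops to a single bond and C8-C4 drops to a single bond. In the transition state the reacting atoms form a ring of six atoms, in the boat shape.

How high is the saddle point, and what does that number refer to? A convention comes in here: energies are given in electronic energy at ωB97M-V/def2-TZVP//B3LYP-D3(BJ)/def2-SVP in the gas phase, unless something else is named, and a barrier is counted from the reactant at its lowest located minimum. Under it, the calculation gives a barrier in electronic energy above the reactant at its lowest located minimum at ωB97M-V/def2-TZVP//B3LYP-D3(BJ)/def2-SVP in the gas phase that comes to 35.0 kcal/mol.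

What happens when the vibrations of the nuclei are counted in? On the zero-point side, going from electronic energy to electronic energy with zero-point energy at B3LYP-D3(BJ)/def2-SVP in the gas phase lowers the barrier, counted from the reactant at its lowest located minimum, by 1.2 kcal/mol. The result is a barrier in electronic energy with zero-point energy above the reactant at its lowest located minimum at ωB97M-V/def2-TZVP//B3LYP-D3(BJ)/def2-SVP in the gas phase that comes to 33.8 kcal/mol.

What does the thermal part do? The enthalpy of activation is the difference in heat content between the saddle point and the starting minimum, thermal energy included. Here going from electronic energy to enthalpy at B3LYP-D3(BJ)/def2-SVP in the gas phase lowers the barrier, counted from the reactant at its lowest located minimum, by 1.6 kcal/mol, and the computed value is a barrier in enthalpy above the reactant at its lowest located minimum at ωB97M-V/def2-TZVP//B3LYP-D3(BJ)/def2-SVP in the gas phase that comes to 33.4 kcal/mol.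

Where does the free energy stand? With all modes harmonic, going from electronic energy to free energy (harmonic, 1 atm) at B3LYP-D3(BJ)/def2-SVP in the gas phase moves the barrier, counted from the reactant at its lowest located minimum, by 0.5 kcal/mol, which counts as about the same. The saddle point then shows a barrier in free energy (harmonic, 1 atm) above the reactant at its lowest located minimum at ωB97M-V/def2-TZVP//B3LYP-D3(BJ)/def2-SVP in the gas phase that comes to 34.5 kcal/mol.

From where else can the count begin? Following the path back from the saddle point ends in a minimum of its own, and from there one finds a barrier in electronic energy above the minimum at the reactant end of the path at ωB97M-V/def2-TZVP//B3LYP-D3(BJ)/def2-SVP in the gas phase that comes to 32.1 kcal/mol.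

What remains when the low modes are treated after Grimme and the standard state is changed? For this last variant the calculation arrives at a barrier in free energy (low modes after Grimme, 1 M) above the reactant at its lowest located minimum at ωB97M-V/def2-TZVP//B3LYP-D3(BJ)/def2-SVP in the gas phase that comes to 34.2 kcal/mol.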